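Start with the groups on the reacting atoms. The reactant `O=[c:5]1[o:6][c:8](-c2ccc(-c3ccccn3)cc2)[n:7][s:9]1` is built around a five-membered ring. Walk round it with me: C5, O6, C8, N7, S9, and back to C5. What sits on C5? A carbonyl oxygen outside the ring, and C5 has O6 on one side and S9 on the other. What sits on C8? An aryl group: a benzene ring that carries, at the position opposite, a pyridine ring, joined through the pyridine carbon next to its nitrogen. C8 is bonded to O6 and N7, and N7 is bonded in turn to S9, so O6 and S9 both link C5 to the rest of the ring.

Now look across the arrow. On the right you find carbon dioxide, `O=[C:5]=[O:6]`, which holds C5, O6 and the carbonyl oxygen. C5-O6 gains double-bond character. Everything else stays on the aryl group as `[S-:9][N+:7]#[C:8]c1ccc(-c2ccccn2)cc1`, a chain of C8, N7 and S9, with a triple bond drawn between C8 and N7, a plus charge on N7 and a minus charge on S9. Which bonds have to go? Two bonds break: C8-O6 and S9-C5. Cut those two and the ring falls into two fragments. The aryl group stays on C8 on both sides of the arrow.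

That leaves you with some open questions. How high is the climb? Where on the path does the transition state lie? Is there a stopping place on the way to the products? And do the two bonds break together, or one after the other?

Fix the conventions before we walk the path. Energies are given in electronic energy at B3LYP-D3(BJ)/def2-SVP in the gas phase, unless something else is named, and a barrier is counted from the minimum at the reactant end of the path. By bond order is meant the Wiberg bond order in the IAO basis, by charge the IAO charge.

Set off from the reactant end and keep your eye on the two ring bonds that have to go. On the climb, at 27% of the stretch of the path in which the bonds change the electronic energy at B3LYP-D3(BJ)/def2-SVP in the gas phase is 26.1 kcal/mol above the minimum at the reactant end of the path, with C8-O6 at 1.79 Å (bond order 0.61), S9-C5 at 2.01 Å (0.77). Stay with the same pair of bonds and move on along the stretch: next comes a point where at 49% of that stretch the energy is 33.4 kcal/mol, with C8-O6 at 2.07 Å (bond order 0.25), S9-C5 at 2.20 Å (0.51).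

How high is the climb, then? The calculation has a 33.4 kcal/mol barrier in electronic energy above the minimum at the reactant end of the path at B3LYP-D3(BJ)/def2-SVP in the gas phase, and next to that stands a 41.0 kcal/mol barrier in electronic energy above the minimum at the reactant end of the path at ωB97M-V/def2-TZVP//B3LYP-D3(BJ)/def2-SVP in the gas phase.

And where does the top lie? The transition state comes at 48% of the stretch of the path in which the bonds change, and judged by how far the bond changes have come, the transition state is late.

Is there a stopping place on the way to carbon dioxide and the chain of three atoms? The path runs in one stage.

Now the last question, the one about the sequence of the two breaking bonds. Along the path C8-O6 changes before S9-C5, and at the transition state, C8-O6 is further along than S9-C5. Taking each bond on its own, C8-O6 reaches half of its change at 32% of the stretch of the path in which the bonds change, and S9-C5 reaches half of its change at 48% of that stretch.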